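A: The reaction as drawn is `c1cc(ccc1CN(C1C(=O)c2ccccc2C(=O)C=1c1ccccc1)[C:6]([O:1][C:3](C)([CH3:4])C)=[O:5])OC>>[OH:5][C:6](N(C1C(c2ccccc2C(C=1c1ccccc1)=O)=O)Cc1ccc(cc1)OC)=[O:1].[C:3](=[CH2:4])(C)C`. Start at C6. It carries the carbonyl oxygen O5, the single-bonded oxygen O1 and the nitrogen. O1 joins C3, a carbon bearing three methyl groups, and C4 is one of these, with H4 on it. The nitrogen also bears a benzyl group with a methoxy group on its ring, and a carbon of a ring with two ketone groups. The neighbouring ring carbon carries a phenyl group.

B: What has to change?

A: The drawing shows a loss of isobutene from a tert-butyl carbamate. O5-H4 forms, while O1-C3 and C4-H4 break. C6-O5 drops to a single bond, and C6-O1 and C3-C4 each rise to a double bond.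

B: What would one expect from the structures?

A: The forecaster reasoned that C3 should stabilise positive charge well. The forecaster expected O1-C3 to stretch far ahead of the hydrogen transfer. The forecaster pictured a tert-butyl-cation-like fragment beside a carbamate-like anion.

B: And the hydrogen?

A: The forecaster judged that H4 should be caught in flight between O5 and C4. C4-H4 was expected to stretch only moderately.

B: And the barrier?

A: The forecaster argued that the quinone ring should pull on the nitrogen's lone pair. That should make the departing unit a better leaving group. It should also make O5 less basic, and that should partly cancel the gain. The forecaster concluded that the net effect should be a modest lowering relative to an ordinary carbamate. The forecaster assumed that the cyclic transition state would gain little from entropy.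

B: Now the geometry.

A: In the reactant the calculation finds an O1-C3 distance of 1.47 Å at the path's start and C4-H4 measuring 1.09 Å at the reactant end of the path. The saddle point shows lengths of 1.40 Å for O5-H4 and 2.17 Å for O1-C3 and 1.25 Å for C4-H4. The forecast of 2.45 Å for O1-C3 is 0.28 Å longer than the calculated value. On the hydrogen's side, the guess of 1.27 Å for C4-H4 is 0.02 Å longer than the calculated value.

B: What do the bond orders add?

A: Wiberg bond orders were taken from GFN2-xTB. The three bonds that form or break carry a bond order of 0.28 for O5-H4 at the transition state, a bond order of 0.22 for O1-C3 and a bond order of 0.55 for C4-H4. The bonds between heavy atoms that shift in order show a bond order of 1.36 for C6-O5, a bond order of 1.43 for C6-O1 and a bond order of 1.35 for C3-C4.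

B: What is the barrier?

A: Barriers count from the reactant-side minimum, in gas-phase free energy (1 atm, 298 K, Grimme's treatment of low modes). The neural network potential OrbMol v2 yielded the geometries and energies. The potential imitates ωB97M-V with def2-TZVPD. A small network taught on similar steps at the potential's target DFT level corrected each electronic energy. The climb comes out as a 34.9 kcal/mol barrier. The blind guess of 36.0 kcal/mol for the barrier lies 1.1 kcal/mol over the calculated value. The barrier is that of one initial conformer.

B: And the products?

A: For the step as a whole the computation yields a 7.4 kcal/mol reaction energy between the two end minima, the products staying together as one complex. The thermal terms were taken from the potential without the correction.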